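I look at the drawing. `COC(OC)[C:5]#[C:4][CH2:7][O:1][S:8]C>>COC(OC)[C:5](=[C:4]=[CH2:7])[S@:8](C)=[O:1]` I read along the chain of atoms. S8 sits on O1, O1 sits on the methylene carbon C7, C7 is joined to C4, and C4 is triply bonded to C5. The dimethoxymethyl group sits on C5. The other member is `COc1ccc([C:5]#[C:4][CH2:7][O:1][S:8]C)cc1`. There a 4-methoxyphenyl group sits on C5, and I see the same chain.

What must happen? C5-S8 forms. C7-O1 breaks. C4-C7 rises to a double bond. O1-S8 rises to a double bond. C5-C4 goes from triple to double. One change separates the pair. It sits right on a reacting atom, C5, which gains a bond.

What might a group there do? The forecaster reasoned that a group on C5 feeding electron density across the alkyne toward C7 should stabilize the transition state more than the starting alkyne. The forecaster expected the 4-methoxyphenyl ring to do this through its conjugation with the triple bond. It thought the dimethoxymethyl group could not conjugate with the alkyne and would slightly discourage the electron flow. The forecaster concluded that the 4-methoxyphenyl member would have the lower barrier. It guessed a size for the gap as well.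

Unless something else is named, an energy here is an electronic energy at ωB97M-V/def2-TZVP on geometries from B3LYP-D3(BJ)/def2-SVP in the gas phase and a barrier is counted from the minimum at the reactant end of the path. On the order of the two barriers, the blind forecast that the 4-methoxyphenyl member would have the lower barrier does not hold: the barrier in electronic energy above the minimum at the reactant end of the path at ωB97M-V/def2-TZVP//B3LYP-D3(BJ)/def2-SVP in the gas phase for the 4-methoxyphenyl member, 23.3 kcal/mol, is higher than that for the dimethoxymethyl member, 17.4 kcal/mol. The blind forecast of 2.5 kcal/mol for the gap by which the 4-methoxyphenyl member would lie below the other, both barriers taken in electronic energy above the minimum at the reactant end of the path at ωB97M-V/def2-TZVP//B3LYP-D3(BJ)/def2-SVP in the gas phase, came out 8.4 kcal/mol too large. With the group swapped on C5, the barrier in electronic energy above the minimum at the reactant end of the path at ωB97M-V/def2-TZVP//B3LYP-D3(BJ)/def2-SVP in the gas phase of the 4-methoxyphenyl member lies 5.9 kcal/mol above that of the dimethoxymethyl member.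

I go to the saddle point of each member now. O1, S8, C5, C4 and C7 form a ring of five atoms there, in both members. The group sits on C5. The bond I ask about now is C5-S8. C5-S8 at the transition state of the dimethoxymethyl member, 2.06 Å, is shorter than that bond at the transition state of the 4-methoxyphenyl member, 2.33 Å. I move across the ring to the carbon that gives up oxygen, and to C7-O1. C7-O1 at the transition state of the dimethoxymethyl member, 1.77 Å, is shorter than that bond at the transition state of the 4-methoxyphenyl member, 1.94 Å.

The distances are settled, and I turn to how far each bond has changed. Bond orders are Wiberg bond orders in the IAO basis, at B3LYP-D3(BJ)/def2-SVP. The mean share of their change in bond order that the two forming and breaking bonds have made at the transition state of the 4-methoxyphenyl member, 51%, is smaller than that at the transition state of the dimethoxymethyl member, 58%. In the dimethoxymethyl member I can split the pair: C5-S8 is further along than C7-O1 at the transition state of the dimethoxymethyl member. How evenly do the bonds change in each member? The synchronicity at the transition state of the dimethoxymethyl member, 0.72, is smaller than that at the transition state of the 4-methoxyphenyl member, 0.94. Where on the path does the saddle point sit? The transition state is central in both members.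

I commit to that and go to the far end of the path, to the product of each member. The reaction energy in electronic energy between the minima at the two ends of the path at ωB97M-V/def2-TZVP//B3LYP-D3(BJ)/def2-SVP in the gas phase for the dimethoxymethyl member, -4.2 kcal/mol, is lower than that for the 4-methoxyphenyl member, -1.2 kcal/mol.

Does the C7-O1 distance at the transition state go along with the barrier here?

In this pair the lower barrier in electronic energy above the minimum at the reactant end of the path at ωB97M-V/def2-TZVP//B3LYP-D3(BJ)/def2-SVP in the gas phase goes with the shorter C7-O1 distance at the transition state.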